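`[CH2:1]=[CH2:3].C[C:6](=[O:7])[O:8][OH:10]>>[CH2:1]1[CH2:3][O:10]1.C[C:6]([OH:7])=[O:8]`

`C[Se][CH:3]=[CH2:1].C[C:6](=[O:7])[O:8][OH:10]>>C[Se][C@@H:3]1[CH2:1][O:10]1.C[C:6]([OH:7])=[O:8]`

One class holds both reactions shown: taken from left to right as drawn, either one is an epoxidation of an alkene by a peracid (the Prilezhaev reaction).

The single change between the two structures is the group on C3: a hydrogen in the hydrogen member, a methylseleno group in the methylseleno member. On the left-hand side, each member has an alkene and peracetic acid; on the right-hand side, each has an epoxide, a three-membered ring, and acetic acid. In both reactions the right-hand side has three bonds absent from the left-hand side: C1-O10 and C3-O10, which close the ring, and H10-O7. O10-H10 and O10-O8 are gone. C1-C3 drops to a single bond, C6-O7 drops to a single bond, and O8-C6 rises to a double bond. The methylseleno group is bonded through selenium to C3, an atom whose bonds change: on the left-hand side C3 is an alkene carbon, on the right-hand side a ring carbon. Its methyl carbon is bonded to the selenium, at one remove from C3.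

The structures of reactants and products were optimised once, at B3LYP-D3(BJ)/def2-SVP, and both levels use them; reaction energies are ranked with their signs, the more negative being the lower, and not ranked at 1.0 kcal/mol or less apart; the four reaction energies are electronic energies, computed for the gas phase; for both members the reaction energy is taken between the separate, relaxed molecules of the two sides, right-hand side less left-hand side. At B3LYP-D3(BJ)/def2-SVP, -46.1 kcal/mol is computed as the reaction energy of the hydrogen member, -44.9 kcal/mol as that of the methylseleno member: the hydrogen member is lower in reaction energy by 1.2 kcal/mol. Taken at ωB97M-V/def2-TZVP, the reaction energy is -47.8 kcal/mol in the hydrogen member's case and -46.8 kcal/mol in the methylseleno member's; the two differ by 1.0 kcal/mol: too close to call. Subtracting the hydrogen member's reaction energy from the methylseleno member's gives the energy of a formal exchange: the methylseleno member's reaction forwards, the hydrogen member's backwards. From B3LYP-D3(BJ)/def2-SVP to ωB97M-V/def2-TZVP, -1.7 kcal/mol is the shift of the hydrogen member's reaction energy and -1.9 kcal/mol that of the methylseleno member's; the difference reads +1.2 kcal/mol at B3LYP-D3(BJ)/def2-SVP and +1.0 kcal/mol at ωB97M-V/def2-TZVP and so changes by 0.2 kcal/mol. The count for this class covers 570 pairs built from 412 reactions: the median sizes are 1.8 kcal/mol for the shift of a reaction energy and 0.2 kcal/mol for the change of a difference; in eight pairs out of ten the change stays at 0.5 kcal/mol or less; ranking is possible at B3LYP-D3(BJ)/def2-SVP for 314 pairs: at ωB97M-V/def2-TZVP the ranking comes out the same in 289, opposite in none, too close to call in 25; this pair was itself counted. For one more pair from the class, estimate the difference at ωB97M-V/def2-TZVP by the one at B3LYP-D3(BJ)/def2-SVP; eight times out of ten the two lie within 0.5 kcal/mol; in 289 of the 314 ranked pairs the lower member stays the same; single reaction energies are shifted at least twice as much, 1.8 kcal/mol against 0.2 kcal/mol in the median; the counts compare one setting with the other and give no verdict on either level. Carried over unchanged, this pair's difference would be off by 0.2 kcal/mol, within the 0.5 kcal/mol allowed; the ranking that can be given at B3LYP-D3(BJ)/def2-SVP, with the hydrogen member lower, is too close to call at ωB97M-V/def2-TZVP.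

How often such an estimate holds was counted on some computed cases of the class; for further cases it may hold less often.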